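As drawn in `[CH:4]#[N+:6][NH-:9].C1CC[C:7](=[O:5])C1>>C1CC[C:7]2(C1)[NH:9][N:6]=[CH:4][O:5]2`, each end of the three-atom chain carries one hydrogen and nothing else: C4 bears one hydrogen, N9 bears one hydrogen, and neither has a carbon substituent.

As drawn, from left to right, this step is a 1,3-dipolar cycloaddition of a nitrile imine to a carbonyl group.

The nitrile imine `[CH:4]#[N+:6][NH-:9]` is a chain of three heavy atoms, with C4 at one terminus, N6 in the middle and N9 at the other terminus. C4 is joined to N6 by a triple bond, and N6 to N9 by a single bond. The formal charges stand on the two nitrogens: plus on N6, minus on N9. The partner `C1CC[C:7](=[O:5])C1` is cyclopentanone, a five-membered carbocycle in which C7 carries the oxygen O5 by a double bond. C7 bears no hydrogen, and two of the four methylene groups of the ring flank it.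

The termini of the chain meet the two ends of the carbonyl group: C4 pairs with O5, and N9 pairs with C7. The new bonds are C4-O5 and N9-C7. C4-N6, a triple bond in the drawn reactant, is a double bond in the product, and O5-C7 drops to a single bond. The drawn product carries no formal charges. In `C1CC[C:7]2(C1)[NH:9][N:6]=[CH:4][O:5]2` a new five-membered ring holds C4, O5, C7, N9 and N6. C7 is now a spiro centre shared with the carbocycle, bearing O5, N9 and its two methylene neighbours, while C4 and N9 each keep their hydrogen.

On geometries from B3LYP-D3(BJ)/def2-SVP throughout: electronic energies in the gas phase, with barriers from the separated molecules. The barrier of this step: 8.0 kcal/mol at B3LYP-D3(BJ)/def2-SVP; 10.3 kcal/mol at ωB97M-V/def2-TZVP; the move, +2.3 kcal/mol. Among the 44 steps of its class computed alike the median move is +2.4 kcal/mol; between +1.6 kcal/mol and +4.6 kcal/mol lie eight of ten: this step lies inside that span. For a next step of this class computed alike: add the class's median to the barrier at B3LYP-D3(BJ)/def2-SVP and allow for 2.2 kcal/mol: in eight of ten or more of these steps the sum lay that near the barrier at ωB97M-V/def2-TZVP. For this step the sum is 10.4 kcal/mol and the barrier at ωB97M-V/def2-TZVP 10.3 kcal/mol: 0.1 kcal/mol apart, within the allowance; without the median added the miss is 2.3 kcal/mol; this step is itself among the 44 steps counted.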